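`N[C:2](=[O:3])[C:5](O)=[CH2:8]`

What can be read off the drawings before any energy is known? In both members an amide carbonyl, C2 with O3, is joined through C5 to a terminal methylene carbon, C8. The ring closure is `N[C:2](=[O:3])[C:5](O)=[CH2:8]>>N[C:2]1=[C:5](O)[CH2:8][O:3]1` for the hydroxy member and `N[C:2](=[O:3])[CH:5]=[CH2:8]>>N[C:2]1=[CH:5][CH2:8][O:3]1` for the hydrogen member. C8-O3 forms, and the product is a ring of four atoms. C2-C5 rises to a double bond, and C2-O3 and C5-C8 drop to single bonds. The one change sits on C5: a hydroxy group in `[CH2:8]=[C:5](O)[C:2](N)=[O:3]`, a hydrogen in `[CH2:8]=[CH:5][C:2](N)=[O:3]`. C5 itself gains no new partner; it stands next to C8, the carbon that O3 attacks, and next to C2.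

What would one make of that change without a calculation? The forecaster reasoned that the hydroxy group would push electron density toward C8 and would leave it a poorer target for the incoming oxygen. It reasoned that the hydroxy group would also stabilise the reactant through its conjugation and its contact with O3, and that the twisted transition state should profit from this to a smaller degree. The forecaster thought that the closure would be governed mainly by the making of the small ring, so the substituent's influence should stay small. The hydrogen member was expected to have the lower barrier, by a small gap.

Before any energy can be weighed, its convention has to be fixed: barriers are counted from the minimum at the reactant end of the path; unless something else is named they are given in electronic energy, in the gas phase, at ωB97M-V/def2-TZVP//B3LYP-D3(BJ)/def2-SVP. On the question of which member: the blind forecast that the hydrogen member would have the lower barrier holds: the barrier in electronic energy above the minimum at the reactant end of the path at ωB97M-V/def2-TZVP//B3LYP-D3(BJ)/def2-SVP in the gas phase for the hydroxy member, 67.4 kcal/mol, is higher than that for the hydrogen member, 60.0 kcal/mol. How wide is the gap? In the calculation, the barrier in electronic energy above the minimum at the reactant end of the path at ωB97M-V/def2-TZVP//B3LYP-D3(BJ)/def2-SVP in the gas phase of the hydroxy member lies 7.4 kcal/mol above that of the hydrogen member. As for its size, the blind forecast of 2.0 kcal/mol for the gap by which the hydrogen member would lie below the other, both barriers taken in electronic energy above the minimum at the reactant end of the path at ωB97M-V/def2-TZVP//B3LYP-D3(BJ)/def2-SVP in the gas phase, came out 5.4 kcal/mol too small.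

Where does each closure end? Between the two end points, the reaction energy in electronic energy between the minima at the two ends of the path at ωB97M-V/def2-TZVP//B3LYP-D3(BJ)/def2-SVP in the gas phase for the hydroxy member, 44.9 kcal/mol, is higher than that for the hydrogen member, 37.8 kcal/mol.

What has to be known next is how the two transition states look, each with its reacting atoms in a ring of four atoms. The terms need defining: the bond orders are of Wiberg's kind, in the IAO basis and the charges are IAO charges, at B3LYP-D3(BJ)/def2-SVP. For the new bond and the attacking oxygen, the analysis finds that the two members are about the same in the share of its change in bond order that C8-O3 has made and the charge on O3, all at the transition state. That leaves the carbon under attack, where the charge on C8 at the transition state of the hydrogen member, -0.03 e, is more positive than that at the transition state of the hydroxy member, -0.07 e. Does the charge on C8 go along with the barrier in this pair? In this pair the lower barrier in electronic energy above the minimum at the reactant end of the path at ωB97M-V/def2-TZVP//B3LYP-D3(BJ)/def2-SVP in the gas phase goes with the less negative charge on C8 at the transition state.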